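`COc1ccccc1[C:4]1=[C:2](C(F)(F)F)[CH2:3][S:7](=O)(=O)[CH2:5]1>>COc1ccccc1[C:4]([C:2](C(F)(F)F)=[CH2:3])=[CH2:5].O=[S:7]=O`

`COC(=O)[C:4]1=[C:2](C(F)(F)F)[CH2:3][S:7](=O)(=O)[CH2:5]1>>COC(=O)[C:4]([C:2](C(F)(F)F)=[CH2:3])=[CH2:5].O=[S:7]=O`

The pair shown is made of two reactions of a single class: each time, from left to right as drawn, a cheletropic loss of sulfur dioxide from a 3-sulfolene to a diene.

In the 2-methoxyphenyl member and the methoxycarbonyl member alike, the left-hand side is one molecule: a five-membered ring of C2, C3, S7, C5 and C4, with two oxygens on S7, a double bond between C2 and C4, and a trifluoromethyl group on C2. The right-hand side of each holds two molecules: a diene with the methylene ends C3 and C5, and sulfur dioxide, which contains S7 and its two oxygens. C3-S7 and C5-S7 break, so the ring is gone. C3-C2 rises to a double bond, C4-C5 rises to a double bond, and C2-C4 drops to a single bond. No new bond joins two atoms that stand apart on the left-hand side. The one group changed is the substituent on C4: 2-methoxyphenyl in the 2-methoxyphenyl member, methoxycarbonyl in the methoxycarbonyl member. On the left-hand side, that group stands on C4, with C5 between C4 and S7. On the right-hand side, it stands on the same atom, now an inner carbon of the diene. Each group is therefore attached directly to an atom whose bonds change. In the 2-methoxyphenyl member, a benzene ring carbon is attached to C4, and the methoxy group stands further off, on the adjacent ring carbon. In the methoxycarbonyl member, the carbonyl carbon is attached to C4 and bears the methoxy group through its single-bonded oxygen.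

Lower means further towards the negative; at 1.0 kcal/mol or less apart, two reaction energies are too close to call; the four numbers rest on the structures optimised at B3LYP-D3(BJ)/def2-SVP; right-hand side less left-hand side, taken between the separate, relaxed molecules of the two sides: that is either member's reaction energy; the reaction energies compared are electronic ones, for the gas phase.

The reaction energies at M06-2X/def2-TZVP are 16.8 kcal/mol (the 2-methoxyphenyl member) and 14.0 kcal/mol (the methoxycarbonyl member): the methoxycarbonyl member is lower in reaction energy by 2.8 kcal/mol.

At ωB97M-V/def2-TZVP, 18.0 kcal/mol is computed as the reaction energy of the 2-methoxyphenyl member, 14.4 kcal/mol as that of the methoxycarbonyl member; the methoxycarbonyl member's reaction energy is the lower of the two, by 3.6 kcal/mol.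

The difference, the methoxycarbonyl member's reaction energy less the 2-methoxyphenyl member's, is itself a reaction energy: that of a formal exchange, the methoxycarbonyl member's reaction run forwards and the 2-methoxyphenyl member's run backwards.

Between M06-2X/def2-TZVP and ωB97M-V/def2-TZVP the shifts in reaction energy are +1.2 kcal/mol for the 2-methoxyphenyl member, +0.4 kcal/mol for the methoxycarbonyl member; that takes the difference from -2.8 kcal/mol to -3.6 kcal/mol: a change of 0.8 kcal/mol.

For 438 counted pairs from 294 reactions of the class, a reaction energy shifts by 0.9 kcal/mol in the median, a difference by 0.2 kcal/mol (sizes only); eight in ten differences change by 0.5 kcal/mol at most; a lower member can be named at M06-2X/def2-TZVP in 333 pairs: at ωB97M-V/def2-TZVP the same member is lower in 314, the other in none, and the call is too close in 19; this pair was itself counted for the class.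

If a pair is a new one of this class, the difference at ωB97M-V/def2-TZVP can be put equal to the one at M06-2X/def2-TZVP, a rule that is off by 0.5 kcal/mol or less eight times out of ten; in 314 of the 333 ranked pairs the lower member stays the same; a difference changes by 0.2 kcal/mol in the median, a reaction energy on its own shifts by 0.9 kcal/mol: at least twice as much; the counts compare one setting with the other and give no verdict on either level.

This pair's own difference changes by 0.8 kcal/mol between the two settings, outside the rule's 0.5 kcal/mol; the ranking is the same both times: the methoxycarbonyl member lies lower at M06-2X/def2-TZVP and at ωB97M-V/def2-TZVP.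

How often such an estimate holds was counted on some computed cases of the class; for further cases it may hold less often.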